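On seeing the two structures, the forecaster thought of a thermal cycloaddition in which the chain of three nitrogen atoms would add across the carbon-carbon double bond and close a ring. Before that reasoning is followed further, the names need fixing: partner A is `N#CC[N:7]=[N+:8]=[N-:6]`, which bears N6, N7 and N8, and partner B is `C[C:5](C)=[CH:3]C=O`, which bears C3 and C5. As drawn, the product `C[C:5]1(C)[N:6]=[N:8][N:7](CC#N)[C@@H:3]1C=O` holds a ring of five atoms made of the three nitrogens and the two carbons. In it C5 carries two methyl groups, C3 carries the formyl group, and N7 carries the cyanomethyl group. The labelled reaction is `N#CC[N:7]=[N+:8]=[N-:6].C[C:5](C)=[CH:3]C=O>>C[C:5]1(C)[N:6]=[N:8][N:7](CC#N)[C@@H:3]1C=O`, and two new bonds are needed, N7-C3 and N6-C5.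

The forecaster reasoned that the formyl group would draw electron density out of the alkene, above all from the remote carbon. It mistook the terminal nitrogen for the nucleophilic end of the nitrogen chain, which in an azide is the substituted nitrogen, and so reasoned that the terminal nitrogen's contact with the remote carbon should be the stronger of the two. Against this, the forecaster argued that the two methyl groups on that carbon would hamper a close approach and would cost energy as the carbon pyramidalises. The two forming bonds were therefore expected to come out close to one another in length, with the one at the dimethyl carbon expected to be the shorter. For the barrier, the forecaster assumed that the cyanomethyl group would make the nitrogen chain a poorer nucleophile than a plain alkyl group would. It reasoned that this, joined to the penalty at the dimethyl carbon, should push the barrier up for a cycloaddition of this kind. As to the look of the saddle point, the forecaster pictured both new bonds as still long, the nitrogen chain as partly bent and the carbon-carbon bond as slightly stretched. It concluded that the transition state would be central.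

The geometry comes first among the computed results. At the saddle point the reacting atoms form a ring of five atoms, with the formyl group turned s-trans to the reacting carbon-carbon double bond, and along the path the bonds change in one stage. The optimised structure has N7-C3 at 2.15 Å at the transition state. For this distance, the forecast of 2.30 Å for N7-C3 was 0.15 Å too long, which counts as a hit. The other new contact, at the carbon with the two methyl groups, appears with N6-C5 at 2.10 Å. The forecast of 2.18 Å for N6-C5 was 0.08 Å too long, which counts as a hit. For scale, the ring once closed shows N7-C3 at 1.46 Å at the product end of the path and N6-C5 at 1.49 Å.

The energy of the saddle point needs a convention: unless something else is named, an energy here is an electronic energy at M06-2X/def2-TZVP on geometries from B3LYP-D3(BJ)/def2-SVP in the gas phase, and a barrier is counted from the complex of the two partners. On that footing the calculation gives a 28.6 kcal/mol barrier in electronic energy above the complex of the two partners at M06-2X/def2-TZVP//B3LYP-D3(BJ)/def2-SVP in the gas phase. On the height of this climb, the blind forecast of 22.5 kcal/mol for the barrier in electronic energy above the complex of the two partners at M06-2X/def2-TZVP//B3LYP-D3(BJ)/def2-SVP in the gas phase was 6.1 kcal/mol too low. The closing of the ring comes with a reaction energy of -19.5 kcal/mol in electronic energy between the minima at the two ends of the path at M06-2X/def2-TZVP//B3LYP-D3(BJ)/def2-SVP in the gas phase.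

What remains is how far the bonding has changed at the saddle point, and here a second convention applies: by bond order is meant the Wiberg bond order in the IAO basis, by charge the IAO charge, at B3LYP-D3(BJ)/def2-SVP. The two new bonds appear with a bond order of 0.31 for N7-C3 at the transition state and a bond order of 0.38 for N6-C5. Within the partners, the analysis yields a bond order of 1.41 for C3-C5, a bond order of 1.39 for N7-N8 and a bond order of 2.10 for N8-N6. The flow of charge between the two molecules is also on hand: partner A has taken up 0.04 e of charge at the transition state. Set against the whole change from reactant to product, the two forming bonds have made 36% of their change in bond order on average at the transition state. Concerning the place of the saddle point along the path, the blind forecast that the transition state would be central does not hold: this is an early transition state.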